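How high is the barrier when two aromatic rings, each carrying groups on the atoms beside their joining bond, turn past one another? The case in this discussion is `c12c([n:6]([c:5]([n:9]1)-[c:8]1[cH:1]ncc([c:3]1[CH3:2])C)C1[CH2:4]C1)cc(F)c(F)c2`. Structures and energies were obtained with OrbMol v2, a neural network potential. One partner in the drawing is a pyridine ring, whose nitrogen is bonded to C1 and which carries a second methyl group on the ring carbon next to C3. The other partner is a benzimidazole, with N6 and N9 both bonded to C5 and a fused benzo ring bearing two fluorine atoms on adjacent carbons, far from the joining bond. The single bond C5-C8 links the two partners and serves as the axis. No bond forms or breaks: this is the passage of two joined aromatic rings through one plane. Of the four atoms beside the axis, N9 is bare, N6 bears a branched alkyl carbon, C1 bears a hydrogen and C3 bears a methyl group. The alkyl carbon on N6 belongs to a cyclopropane ring, and C4 is one of that ring's two methylene carbons.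

The drawing fixes the bonds and leaves the shape open. Which atoms pass one another during the turn? What twist does the top of the barrier reach? Which contact is tightest on each edge? Does the axis stretch, and does the angle beside it bend? Do the two ends differ in energy?

The passage itself comes first. At the top of the barrier N6 faces C1 and N9 faces C3. Only this passage was computed, not the one that brings N6 past C3. The shape at the three points can now be read. At the top of the barrier the twist about C5-C8 comes to 12°; it is about 50° in the starting form and about 60° in the final form. At the top of the barrier the torsion N6-C5-C8-C3 comes to 166°. The two edges of the passage each have their own contact. Where N6 passes C1, the nearest approach is C4···H1 at 2.26 Å. On the edge where N9 faces C3, the closest contact at the top of the barrier is N9···H2 at 2.40 Å. The axis and the angle beside it complete the geometry. C5-C8 goes from 1.47 Å in the starting form to 1.48 Å at the top of the barrier and to 1.48 Å in the final form. In the starting form the angle N9-C5-C8 is 125°, at the top of the barrier 122°, in the final form 124°.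

The energies remain. Energies are gas-phase electronic energy, counted from the starting form. The turn crosses a saddle point 7.8 kcal/mol above the start. The path started from a single starting conformer. The end minus the start comes to 0.2 kcal/mol, and the two count as level. The potential was fitted to ωB97M-V with def2-TZVPD.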